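Let us start with what the drawing shows. The diene `[CH:9]1=[CH:5]C[CH:4]=[CH:6]1` is a five-membered ring: C4 and C5 are the ends of the diene unit, each joined to the ring's one methylene carbon, and C6 and C9 are the inner pair. The other partner `[CH2:3]=[CH:2][N+](=O)[O-]` is a two-carbon alkene. C2 carries the nitro group and C3 is a plain methylene end. Two bonds form, C5-C3 and C4-C2. C9-C6 rises to a double bond. C5-C9 drops to a single bond, C6-C4 drops to a single bond, and C3-C2 drops to a single bond. The reacting atoms make a ring of six at the saddle point, and the path we are looking at is the exo one. The whole change is `C1[CH:5]=[CH:9][CH:6]=[CH:4]1.O=[N+]([O-])[CH:2]=[CH2:3]>>O=[N+]([O-])[C@@H:2]1[C@@H:4]2C[C@@H:5]([CH:9]=[CH:6]2)[CH2:3]1`.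

What would one say with no computer at hand? The forecaster reasoned that the nitro group pulls electrons strongly and would make the alkene a willing partner for the diene. It reasoned that the ring already fixes the diene in the shape needed, so no conformational price should be paid on the way up. The forecaster judged the exo path to lack a stabilising contact between the nitro group and the diene backbone, so its barrier was expected somewhat above the endo one. For the reaction energy, the forecaster argued that trading two pi bonds for two sigma bonds should release a lot of energy, and that the lost conjugation of the nitro group with its alkene would temper it slightly.

Now we need a convention: the level is ωB97M-V/def2-TZVP//B3LYP-D3(BJ)/def2-SVP in the gas phase and the energies are given in electronic energy, unless something else is named; a barrier is counted from the separated molecules. For the bare climb we write on the board a barrier in electronic energy above the separated molecules at ωB97M-V/def2-TZVP//B3LYP-D3(BJ)/def2-SVP in the gas phase that comes to 11.7 kcal/mol. On that height, the blind forecast of 13.0 kcal/mol for the barrier in electronic energy above the separated molecules at ωB97M-V/def2-TZVP//B3LYP-D3(BJ)/def2-SVP in the gas phase came out 1.3 kcal/mol too high, which counts as a hit. The blind forecast of -35.0 kcal/mol for the reaction energy in electronic energy between the separate, relaxed molecules of the two sides at ωB97M-V/def2-TZVP//B3LYP-D3(BJ)/def2-SVP in the gas phase came out 0.7 kcal/mol too low, which counts as a hit.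

The same saddle point can carry other numbers. Zero-point energy is the vibrational energy that a molecule keeps even in its lowest vibrational state. With it included, going from electronic energy to electronic energy with zero-point energy at B3LYP-D3(BJ)/def2-SVP in the gas phase raises the barrier, counted from the separated molecules, by 2.3 kcal/mol. Next in line is the enthalpy, where the calculation has a barrier in enthalpy above the separated molecules at ωB97M-V/def2-TZVP//B3LYP-D3(BJ)/def2-SVP in the gas phase that comes to 13.1 kcal/mol. Then the free energy: going from electronic energy to free energy (harmonic, 1 atm) at B3LYP-D3(BJ)/def2-SVP in the gas phase raises the barrier, counted from the separated molecules, by 15.1 kcal/mol. Treating the low modes differently, we find a barrier in free energy (low modes after Grimme, 1 atm) above the separated molecules at ωB97M-V/def2-TZVP//B3LYP-D3(BJ)/def2-SVP in the gas phase that comes to 26.9 kcal/mol. Changing the standard state as well leaves us with a barrier in free energy (low modes after Grimme, 1 M) above the separated molecules at ωB97M-V/def2-TZVP//B3LYP-D3(BJ)/def2-SVP in the gas phase that comes to 25.1 kcal/mol.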